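`[H]/N=[C:2](\C)[C:7](=[O:1])[C:9](=C)C`

The bonds to be made and broken among C2, C7, C9 and O1 are read from the drawn reaction, `[H]/N=[C:2](\C)[C:7](=[O:1])[C:9](=C)C>>[O+:1]#[C-:7].[H]/N=[C:2](\C)[C:9](=C)C`. The class of this step gathers steps that start from one molecule, drawn from two public data sets and recomputed alike, in each of which, as here, a carbon-carbon bond forms, two carbon-carbon bonds break and a carbon-oxygen double bond becomes a triple bond. Of a structure only the changing bonds, and which of them have an atom in common, decide on membership; 10 non-hydrogen atoms is the largest member's size. The reactant is an open chain with a ketone at its centre. C7 carries the carbonyl oxygen O1 and has two carbon neighbours, C2 and C9. C2 is the carbon of an imine: it is double-bonded to a nitrogen that bears one hydrogen, and it carries a methyl group. C9 is an alkene carbon: it is double-bonded to a terminal methylene carbon and carries a methyl group of its own. Two bonds break, C7-C2 and C7-C9, and one bond forms, C2-C9, between the two carbons that flank C7 in the reactant. At the saddle point C2, C7 and C9 form a three-membered ring, and O1 lies outside it. C7 and O1 depart as carbon monoxide, where C7 bears O1 alone through a triple bond, drawn with a negative charge on C7 and a positive charge on O1. In the other product, an imine joined to an alkene, the new C2-C9 bond links the imine carbon directly to the alkene carbon: C2 bears the nitrogen, its methyl group and C9, and C9 bears C2, the methylene carbon and its methyl group. Counted from the minimum at the reactant end of the path: electronic energies, gas phase, geometries from B3LYP-D3(BJ)/def2-SVP throughout. This step's barrier is 84.1 kcal/mol at B3LYP-D3(BJ)/def2-SVP and 86.8 kcal/mol at ωB97M-V/def2-TZVP: it moves by +2.7 kcal/mol. In its class, 37 steps computed alike, the same change comes to +1.0 kcal/mol in the median and to between -2.5 kcal/mol and +5.0 kcal/mol in eight of ten: this step lies inside that span. Here the allowance outweighs the class's median move, +1.0 kcal/mol; what carries over to a next step computed alike is the barrier at B3LYP-D3(BJ)/def2-SVP plus the class's median, with an allowance of 4.0 kcal/mol, as an estimate of the barrier at ωB97M-V/def2-TZVP: in the class itself that held for eight of ten or more of the steps. Left as it stands, this step's 84.1 kcal/mol at B3LYP-D3(BJ)/def2-SVP lies 2.7 kcal/mol from its barrier at ωB97M-V/def2-TZVP; the class's median added gives a sum of 85.1 kcal/mol, 1.7 kcal/mol away: within the allowance. This step belongs to the 37 steps counted.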